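`C[S:2]Cc1ccc(Cl)cc1.C[CH2:5][Cl:7]`

Student: How can one saddle point have several barriers, and which numbers belong to this step?

Tutor: Start with the atoms that react. The sulfur S2 carries a methyl group on one side and, on the other, a methylene that links it to a benzene ring with a chlorine on the ring carbon opposite. The carbon C5 of the other molecule carries a methyl group, two hydrogens and the chlorine Cl7. Here is the step as drawn: `C[S:2]Cc1ccc(Cl)cc1.C[CH2:5][Cl:7]>>C[S@@+:2](Cc1ccc(Cl)cc1)[CH2:5]C.[Cl-:7]`. As drawn, from left to right, this step is a bimolecular alkylation of a sulfide by an alkyl halide to a sulfonium salt. Reading the two sides against each other, S2-C5 forms and C5-Cl7 breaks. On the right, the sulfur bears three carbon groups and a positive charge, and Cl7 stands alone as a chloride anion. So two neutral molecules on the left become two ions on the right.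

How high is the saddle point between these two sides? How far does that height move when the level of theory changes on the same structures? What do the surroundings do to it? And where does the step end?

Begin with one convention. What follows is electronic energy at ωB97M-V/def2-TZVP on geometries from B3LYP-D3(BJ)/ma-def2-SVP (with p functions on hydrogen) in a conductor-like polarizable continuum model of acetonitrile wherever nothing else is named, with each barrier counted from the separated molecules; the geometries were optimised in that medium too. The climb to the saddle point comes out as a barrier of 22.5 kcal/mol in electronic energy above the separated molecules at ωB97M-V/def2-TZVP//B3LYP-D3(BJ)/ma-def2-SVP (with p functions on hydrogen) in a conductor-like polarizable continuum model of acetonitrile.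

Turn now to the level of theory, and read each number with its name attached. In the calculation, the barrier in electronic energy above the separated molecules in a conductor-like polarizable continuum model of acetonitrile, always with the saddle point and the minima on both sides as optimised at B3LYP-D3(BJ)/ma-def2-SVP (with p functions on hydrogen), comes to 13.2 kcal/mol at B3LYP-D3(BJ)/ma-def2-SVP (with p functions on hydrogen), 15.9 kcal/mol at B3LYP-D3(BJ)/def2-TZVP, 22.7 kcal/mol at ωB97X-D/def2-TZVP and 22.5 kcal/mol at ωB97M-V/def2-TZVP.

The last thing that varies here is the surroundings, and three media are set against the same reference. For the first of them, going from the gas phase to a conductor-like polarizable continuum model of dichloromethane at B3LYP-D3(BJ)/ma-def2-SVP (with p functions on hydrogen), both on the geometries optimised in a conductor-like polarizable continuum model of acetonitrile, in electronic energy, lowers the barrier, counted from the separated molecules, by 10.8 kcal/mol. For the second, going from the gas phase to a conductor-like polarizable continuum model of acetonitrile at B3LYP-D3(BJ)/ma-def2-SVP (with p functions on hydrogen), both on the geometries optimised in a conductor-like polarizable continuum model of acetonitrile, in electronic energy, lowers the barrier, counted from the separated molecules, by 12.3 kcal/mol. For the third, going from the gas phase to a conductor-like polarizable continuum model of water at B3LYP-D3(BJ)/ma-def2-SVP (with p functions on hydrogen), both on the geometries optimised in a conductor-like polarizable continuum model of acetonitrile, in electronic energy, lowers the barrier, counted from the separated molecules, by 12.6 kcal/mol.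

That leaves the far side of the saddle point, with the two ions. The step ends on a reaction energy in electronic energy between the minima at the two ends of the path at ωB97M-V/def2-TZVP//B3LYP-D3(BJ)/ma-def2-SVP (with p functions on hydrogen) in a conductor-like polarizable continuum model of acetonitrile that comes to -2.3 kcal/mol. The calculation also has a reaction energy in electronic energy between the minima at the two ends of the path at B3LYP-D3(BJ)/ma-def2-SVP (with p functions on hydrogen) in a conductor-like polarizable continuum model of acetonitrile that comes to -5.9 kcal/mol.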